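In `CC(=O)c1ccc([C:1]2=[CH:5][CH2:4][N:2]=[N:8][CH2:7]2)cc1>>CC(=O)c1ccc([C:1]([CH:5]=[CH2:4])=[CH2:7])cc1.[N:2]#[N:8]` the bonds C4-N2 and C7-N8 have to break, and no pair of atoms that is unbonded in the reactant gains a bond. What has to be made is bond order between atoms already joined: C4-C5 rises to a double bond, C1-C7 rises to a double bond and N8-N2 rises to a triple bond. C5-C1 drops to a single bond.

Read around the ring as drawn, the reactant `CC(=O)c1ccc([C:1]2=[CH:5][CH2:4][N:2]=[N:8][CH2:7]2)cc1` has six ring atoms: C1, C5, C4, N2, N8 and C7. C1 bears the benzene ring and is double-bonded to C5, which carries one hydrogen. C4 and C7 are methylene carbons, and each links the carbon framework to one nitrogen: C4 to N2 and C7 to N8. N2 and N8 are joined by a double bond, so the ring holds an azo unit between the two methylene carbons. The benzene ring carries an acetyl group on the carbon opposite its link to C1, and that group appears unaltered in `C=CC(=C)c1ccc(C(C)=O)cc1`.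

With C4-N2 and C7-N8 cut, the ring is open in two places, so N2 and N8 leave as one molecule, `N#N`, and the four carbons stay in a chain in the order C7, C1, C5, C4. The product `[CH2:4]=[CH:5][C:1](=[CH2:7])c1ccc(C(C)=O)cc1` is a conjugated diene, with the benzene ring on C1, an inner carbon of the chain, and with C4 and C7 as its two methylene ends. C4 and C7 keep two hydrogens each, C5 keeps one, and no carbon-hydrogen bond stands among those that change. Each of the two breaking bonds ends at a carbon that carries a new double bond in the diene: C4 in C4-C5 and C7 in C1-C7.

Each number in a solvent rests on single points at the gas-phase geometries, in electronic energy at B3LYP-D3(BJ)/def2-SVP, and is set against the gas phase; the barrier is counted from the minimum at the reactant end of the path; up to 0.5 kcal/mol counts as about the same. For this step the calculation gives a barrier of 9.8 kcal/mol in the gas phase. In acetonitrile the conductor-like model raises the barrier by 2.0 kcal/mol and SMD raises it by 2.9 kcal/mol. In toluene the conductor-like model raises the barrier by 1.1 kcal/mol and SMD raises it by 1.7 kcal/mol. In the conductor-like model the barrier comes out 0.9 kcal/mol higher in acetonitrile than in toluene. The charges are IAO charges. The labelled atoms are the ring atoms of the drawn reactant, C1, C5, C4, N2, N8 and C7: C4-N2 and C7-N8 break, C4-C5 and C1-C7 rise to double bonds, N8-N2 rises to a triple bond and C5-C1 drops to a single bond. Signs aside, the labelled atoms bear about as much charge at the transition state as at the reactant end of the path. In every 100 steps computed alike whose labelled atoms bear about as much charge, signs aside, at the transition state, acetonitrile in the conductor-like model lowers the barrier in 51, raises it in 16 and leaves it about the same in 33: this step belongs to the 16 with the higher barrier; in SMD acetonitrile raises this step's barrier.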